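In `C[C@:8]1([C:9](=O)CC#N)[CH:2]=[CH:3][CH:4]=[CH:5]1>>C[C:8]1=[CH:5][CH:4]=[CH:3][C@@H:2]1[C:9](=O)CC#N`, the ring carbon C8 is quaternary: it bears a methyl group and the acyl carbon C9, and it is joined within the ring by single bonds to C2 and C5. C9 is a carbonyl carbon, and its remaining substituent is a methylene group carrying the cyano group. C2, one ring neighbour of C8, bears one hydrogen and a double bond to C3; C5, the other ring neighbour, bears one hydrogen and a double bond to C4. C3 and C4 each bear one hydrogen and are joined by the single bond between the two ring double bonds. As drawn, from left to right, this step is a [1,5]-sigmatropic shift of an acyl group around a cyclopentadiene ring.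

The group that changes its place is the whole acyl unit: C9 keeps its oxygen and its methylene group, and the cyano group stays untouched. The bond C9-C8 breaks and a new bond C9-C2 forms, so the acyl group passes between two adjacent ring carbons. The five-membered carbon ring stays intact. Within it, C8-C5 rises to a double bond and C3-C4 rises to a double bond, while C2-C3 drops to a single bond and C4-C5 drops to a single bond. The methyl group stays on C8, and the hydrogen stays on C2. The product is a new cyclopentadiene whose saturated ring carbon is C2, bearing the hydrogen and the acyl group, and whose C8 now carries the methyl group on a ring double bond. The methyl and acyl groups, both on C8 in the reactant, stand on adjacent ring carbons in the product.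

The geometries come from B3LYP-D3(BJ)/def2-SVP; the barriers, electronic energies in the gas phase, count from the reactant at its lowest located minimum. Between M06-2X/def2-TZVP and ωB97M-V/def2-TZVP this step's barrier moves by +1.7 kcal/mol: from 20.4 kcal/mol to 22.1 kcal/mol. Over 136 steps of the class, computed alike, that change has a median of +1.6 kcal/mol; its middle eight tenths run from +1.2 kcal/mol to +1.9 kcal/mol: this step lies inside that span. A next step of this class computed alike: its barrier at M06-2X/def2-TZVP plus the class's median, give or take 0.4 kcal/mol, is what to expect at ωB97M-V/def2-TZVP: it held in eight of ten or more of these steps. For this step too the sum came within the allowance: 22.0 kcal/mol, 0.1 kcal/mol from its barrier at ωB97M-V/def2-TZVP; taken as it is, the barrier at M06-2X/def2-TZVP misses that at ωB97M-V/def2-TZVP by 1.7 kcal/mol; this step is one of the 136 steps counted.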